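Let me start from the drawing. `c1cc([C:3]([CH:6]=[CH2:7])=[N+:9]=[N-:8])co1>>c1cc([C:3]2=[CH:6][CH2:7][N:8]=[N:9]2)co1` C3 is the carbon that carries the most. It holds a furan ring and the diazo group, with N9 bonded to C3 and N8 at the far end. N9 bears the formal plus charge and N8 the formal minus. C6 stands next to C3 and has one hydrogen. C7 is a methylene end, joined to C6 by a double bond. So the chain has two free ends, C7 and N8.

Now the right side of the arrow. C7-N8 forms and closes a ring. C6-C3 rises to a double bond. C7-C6 drops to a single bond, and so does C3-N9. The product holds a five-membered ring of three carbons and two nitrogens, and the furan ring stays on it as drawn.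

As drawn, from left to right, this step is a 1,5-electrocyclisation of a vinyldiazo compound to a 3H-pyrazole.

I have one step and one saddle point. The saddle point and the minima on both sides were optimised at B3LYP-D3(BJ)/def2-SVP. Every other level here is a single point on those structures. How high is the saddle point? Where do the two ends of the step lie against each other? And how far does each number differ from level to level?

What follows is electronic energy at B3LYP-D3(BJ)/def2-SVP in the gas phase wherever nothing else is named, with each barrier counted from the reactant at its lowest located minimum.

I begin at the geometry's own level. The calculation gives a 23.5 kcal/mol barrier in electronic energy above the reactant at its lowest located minimum at B3LYP-D3(BJ)/def2-SVP in the gas phase. For the two ends I write down a reaction energy of -10.1 kcal/mol in electronic energy between the separate, relaxed molecules of the two sides at B3LYP-D3(BJ)/def2-SVP in the gas phase.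

Next I keep the functional of the geometry and swap the basis set. This single point yields a 23.5 kcal/mol barrier in electronic energy above the reactant at its lowest located minimum at B3LYP-D3(BJ)/def2-TZVP//B3LYP-D3(BJ)/def2-SVP in the gas phase. Its two ends stand at a reaction energy of -9.8 kcal/mol in electronic energy between the separate, relaxed molecules of the two sides at B3LYP-D3(BJ)/def2-TZVP//B3LYP-D3(BJ)/def2-SVP in the gas phase. Set against B3LYP-D3(BJ)/def2-SVP, B3LYP-D3(BJ)/def2-TZVP//B3LYP-D3(BJ)/def2-SVP moves the barrier, counted from the reactant at its lowest located minimum, by 0.0 kcal/mol, which counts as about the same, both in electronic energy in the gas phase.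

Now I swap the functional and keep the basis set of the geometry. What comes out for the saddle point? I find a 23.6 kcal/mol barrier in electronic energy above the reactant at its lowest located minimum at PBE0-D3(BJ)/def2-SVP//B3LYP-D3(BJ)/def2-SVP in the gas phase. For the ends I note a reaction energy of -14.9 kcal/mol in electronic energy between the separate, relaxed molecules of the two sides at PBE0-D3(BJ)/def2-SVP//B3LYP-D3(BJ)/def2-SVP in the gas phase. Set against B3LYP-D3(BJ)/def2-SVP, PBE0-D3(BJ)/def2-SVP//B3LYP-D3(BJ)/def2-SVP moves the barrier, counted from the reactant at its lowest located minimum, by 0.1 kcal/mol, which counts as about the same, both in electronic energy in the gas phase.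

One functional remains, and I have it with two basis sets. I take the smaller name on my list first, the Pople set. Here I read a 25.3 kcal/mol barrier in electronic energy above the reactant at its lowest located minimum at M06-2X/6-31G(d)//B3LYP-D3(BJ)/def2-SVP in the gas phase. The ends come to a reaction energy of -17.3 kcal/mol in electronic energy between the separate, relaxed molecules of the two sides at M06-2X/6-31G(d)//B3LYP-D3(BJ)/def2-SVP in the gas phase. Set against B3LYP-D3(BJ)/def2-SVP, M06-2X/6-31G(d)//B3LYP-D3(BJ)/def2-SVP raises the barrier, counted from the reactant at its lowest located minimum, by 1.8 kcal/mol, both in electronic energy in the gas phase.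

Then the last basis set, under that same functional. The saddle point stands at a 27.2 kcal/mol barrier in electronic energy above the reactant at its lowest located minimum at M06-2X/def2-TZVP//B3LYP-D3(BJ)/def2-SVP in the gas phase. The ends stand at a reaction energy of -13.8 kcal/mol in electronic energy between the separate, relaxed molecules of the two sides at M06-2X/def2-TZVP//B3LYP-D3(BJ)/def2-SVP in the gas phase. Set against B3LYP-D3(BJ)/def2-SVP, M06-2X/def2-TZVP//B3LYP-D3(BJ)/def2-SVP raises the barrier, counted from the reactant at its lowest located minimum, by 3.7 kcal/mol, both in electronic energy in the gas phase.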